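A: The first thought on seeing the structures starts from this drawing: `CO[C@:2]12[CH:6]=[CH:5][C@H:8]([C:3](=O)[O:4]1)[CH:9]=[C:11]2SC>>CO[c:2]1[cH:6][cH:5][cH:8][cH:9][c:11]1SC.O=[C:3]=[O:4]`.

As drawn, from left to right, this step is a retro-Diels-Alder loss of carbon dioxide from the bicyclic adduct of a 2-pyrone and an alkyne.

A: Read the labels first. The six-membered carbocycle holds double bonds between C5 and C6 and between C9 and C11. C3 bears the carbonyl oxygen and links C8 to O4, and O4 is bonded to C2. C2 also carries the methoxy group, and C11 carries the methylthio group. Two bonds must break, C2-O4 and C8-C3.

B: What picture did the forecaster draw from that?

A: The forecaster pictured a single event in which C3 and O4 would leave as carbon dioxide and the carbocycle would become a benzene ring. It reasoned that these two products should make the step strongly exothermic. The forecaster expected a barrier lower than that of a comparable step that builds no benzene ring.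

B: And the position of the transition state?

A: The forecaster reasoned that so downhill a step should pass an early transition state, with both bonds short of complete rupture.

B: Are the two breaking bonds alike?

A: The forecaster thought they would differ. It reasoned that the methoxy oxygen should stabilize positive character developing at C2, and that O4 should accept the negative end of that polarization. The forecaster expected no such push for C8-C3, and it expected C2-O4 to stretch considerably further.

B: Then let us go to the calculation. How high is the barrier?

A: What follows is electronic energy at ωB97M-V/def2-TZVP on geometries from B3LYP-D3(BJ)/def2-SVP in the gas phase wherever nothing else is named, with each barrier counted from the reactant at its lowest located minimum. Computed, the step has a 13.1 kcal/mol barrier in electronic energy above the reactant at its lowest located minimum at ωB97M-V/def2-TZVP//B3LYP-D3(BJ)/def2-SVP in the gas phase. The blind forecast of 23.0 kcal/mol for the barrier in electronic energy above the reactant at its lowest located minimum at ωB97M-V/def2-TZVP//B3LYP-D3(BJ)/def2-SVP in the gas phase came out 9.9 kcal/mol too high.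

B: What about the two ends of the step?

A: The whole step comes with a reaction energy of -39.3 kcal/mol in electronic energy between the separate, relaxed molecules of the two sides at ωB97M-V/def2-TZVP//B3LYP-D3(BJ)/def2-SVP in the gas phase.

B: Now the carbon-carbon bond. What are its distances?

A: The optimised structures have C8-C3 measuring 1.54 Å at the reactant end of the path and C8-C3 measuring 1.67 Å at the transition state. The forecast of 2.10 Å for C8-C3 came out 0.43 Å too long.

B: And the carbon-oxygen bond?

A: Here the geometries give C2-O4 measuring 1.48 Å at the reactant end of the path and C2-O4 measuring 1.94 Å at the transition state. The forecast of 2.30 Å for C2-O4 came out 0.36 Å too long.

B: How far have the bonding patterns moved at the saddle point?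

A: The bond orders are of Wiberg's kind, in the IAO basis and the charges are IAO charges, at B3LYP-D3(BJ)/def2-SVP. The saddle point carries C8-C3 with a bond order of 0.73 at the transition state and C2-O4 with a bond order of 0.40. Within the ring stand C5-C6 with a bond order of 1.76 and C9-C11 with a bond order of 1.69. The departing fragment has O4-C3 with a bond order of 1.35.

B: How much of the way is that for each breaking bond?

A: C8-C3 has covered 20% of the way to its product bond order. In the same structure, C2-O4 has covered 53% of the way to its product bond order. The two breaking bonds have made 36% of their change in bond order on average.

B: And the sequence along the path?

A: Along the path C2-O4 changes before C8-C3. The path has a single stage.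

B: Where does that put the transition state?

A: The blind forecast that the transition state would be early holds: this is an early transition state.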